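Student: I have been given the step `C[C@@H]1C[C@:7]2(N(C)C)[N:4]=[N:2][C@H:5]1[N:1]=[N:8]2>>C[C@@H]1C[C:7](N(C)C)=[N:4][N:2]=[CH:5]1.[N:1]#[N:8]`. How does it run, and how high is its barrier?

Tutor: Let us begin with what the drawing tells us, atom by atom. C7 is a bridgehead carbon: it carries the dimethylamino group, and it is bonded to N4, to N8 and to a methylene carbon. C5 is the other bridgehead: it carries one hydrogen, and it is bonded to N2, to N1 and to the ring carbon that bears the methyl group. That ring carbon and the methylene carbon are bonded to each other. So three bridges of two atoms each join C7 and C5. One bridge is the carbon pair, one is N4 and N2, joined by a double bond, and one is N1 and N8, also joined by a double bond.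

The step drawn here, read from left to right, is a retro-Diels-Alder loss of dinitrogen from the bridged adduct of an azine and an alkene or allene.

Now compare the two sides of the arrow. As drawn, two bonds break, C7-N8 and N1-C5. The atoms N1 and N8 leave as the molecule `N#N`. In the other molecule, `C[C@H]1[CH:5]=[N:2][N:4]=[C:7](N(C)C)C1`, C7-N4 rises to a double bond, C5-N2 rises to a double bond and N2-N4 drops to a single bond. That molecule is a ring of six atoms, and it still bears the dimethylamino group and the methyl group.

Three questions are open. Where on the path does the transition state lie, how high is the barrier, and how far have the two breaking bonds changed at that point? For the numbers, what follows is electronic energy at B3LYP-D3(BJ)/def2-SVP in the gas phase, with each barrier counted from the minimum at the reactant end of the path, wherever nothing else is named, and by bond order is meant the Wiberg bond order in the IAO basis.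

Where does the transition state lie? The transition state lies at 23% of the stretch of the path in which the bonds change. The pair to watch is C7-N8 and N1-C5: at 23% of the stretch of the path in which the bonds change, the electronic energy at B3LYP-D3(BJ)/def2-SVP in the gas phase is 4.8 kcal/mol above the minimum at the reactant end of the path, with C7-N8 at 1.82 Å (bond order 0.54), N1-C5 at 1.66 Å (0.72).

How high is the barrier at that point? The calculation gives a barrier of 4.8 kcal/mol at B3LYP-D3(BJ)/def2-SVP in the gas phase, in electronic energy, above the minimum at the reactant end of the path. Right beside it stands a barrier of 8.9 kcal/mol at ωB97M-V/def2-TZVP//B3LYP-D3(BJ)/def2-SVP in the gas phase, in electronic energy, above the minimum at the reactant end of the path.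

How far have the two breaking bonds come by the transition state? The two breaking bonds have made 34% of their change in bond order at the transition state, on average: by that measure (under 40% early, over 60% late) it is early; where it lies on the way, in per cent of the stretch, is another measure. The path has a single stage.

Now take C7-N8 and N1-C5 again: at 97% of the stretch of the path in which the bonds change, the electronic energy at B3LYP-D3(BJ)/def2-SVP in the gas phase is 29.1 kcal/mol below the minimum at the reactant end of the path, with C7-N8 at 2.47 Å (bond order 0.04), N1-C5 at 2.44 Å (0.06). From the point at 97% of that stretch the energy has 16.4 kcal/mol yet to fall to the minimum at the product end of the path. The step as drawn has a reaction energy of -45.5 kcal/mol at B3LYP-D3(BJ)/def2-SVP in the gas phase, in electronic energy, between the minima at the two ends of the path.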